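`[Pd+:2]([c:1]1c2c(ccn1)cc(s2)S(=O)(=O)N[C@@H]1C(=O)N(Cc2cc3-c(ccc[nH]3)n2)CC1)(<-[P:4](C(C)(C)C)(C(C)(C)C)C)<-[OH:6][B-:5](O)([c:3]1sccc1)O`

Pd2 keeps C1 of the fused thiophene and pyridine rings and P4 on both sides of this step, and O6 stays bound to Pd2 and to B5 throughout. The sulfonamide arm on the ring system also passes through untouched. You asked what moves, and the drawing answers it:

`[Pd+:2]([c:1]1c2c(ccn1)cc(s2)S(=O)(=O)N[C@@H]1C(=O)N(Cc2cc3-c(ccc[nH]3)n2)CC1)(<-[P:4](C(C)(C)C)(C(C)(C)C)C)<-[OH:6][B-:5](O)([c:3]1sccc1)O>>[Pd:2]([c:1]1nccc2cc(S(=O)(N[C@H]3CCN(C3=O)Cc3cc4[nH]cccc-4n3)=O)sc12)([c:3]1cccs1)(<-[P:4](C(C)(C)C)(C)C(C)(C)C)<-[OH:6][B:5](O)O`

What happens here is an aryl transfer from boron to palladium (a transmetalation). Pd2-C3 forms and C3-B5 breaks. Both energies and geometries rest on a neural network potential named OrbMol v2. In the starting form Pd2 carries a formal positive charge and B5 a formal negative one, and B5 holds O6 and two hydroxyl groups beside the thienyl ring. In the final form both charges are gone and B5 holds its oxygens alone. P4 belongs to di-tert-butylmethylphosphine. At the start C3 is bound to B5 and already reaches the fourth site on Pd2.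

Seeing only this drawing, the forecaster took the start for a zwitterion, a cationic palladium facing a tetrahedral borate, with the ring through Pd2, O6, B5 and C3 already assembled and most of the organising cost paid. An electron-rich thienyl carbon next to sulfur, sitting on a tetrahedral boron, looked to the forecaster like a ready donor toward an electrophilic metal, which pointed to a low barrier. Leftover strain in the small ring and the weakening of any bond forming opposite the phosphine persuaded the forecaster that the barrier would not vanish. The forecaster pictured an early to central saddle point, with the new bond to palladium almost complete, the bond to boron partly stretched, and the thienyl ring tilting as boron flattened. Neutralised charges, a real sigma bond from palladium to carbon and a neutral boron species made the step look strongly downhill to the forecaster, although weakened oxygen donation and two strong donors sitting near each other seemed to take back part of that gain.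

Energies are gas-phase electronic energy, counted from the first minimum. The computation finds a barrier of 7.7 kcal/mol. The barrier belongs to a single starting conformer. The guess for the barrier, 8.0 kcal/mol, came out 0.3 kcal/mol too high. The end lies 8.2 kcal/mol below the start, which leaves a return barrier of 15.9 kcal/mol. The guess for the end minus the start, -20.0 kcal/mol, ended up 11.8 kcal/mol too low. The potential stands in for ωB97M-V with def2-TZVPD.

Now walk through the atoms, beginning with the two bonds that change. At the top of the barrier Pd2-C3 is 2.13 Å; it is 2.33 Å in the starting form and 2.04 Å in the final form. The forecast of 2.13 Å for the forming bond at the transition state met the computed value. C3-B5 moves from 1.66 Å in the starting form to 2.00 Å at the top of the barrier. On the breaking bond at the transition state the forecaster offered 1.85 Å, which is 0.15 Å too short.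

Next, look at the metal's square of neighbours. At the top of the barrier the four atoms on Pd2 pair off, C3 across from P4 and O6 across from C1. At the top of the barrier the angle C1-Pd2-C3 comes to 92°; it is 104° in the starting form and 85° in the final form.

Then take the boron corner of the ring. B5-O6 runs from 1.56 Å in the starting form to 1.48 Å at the top of the barrier and to 1.40 Å in the final form. The sum of the three oxygen-boron-oxygen angles at B5 is 330° in the starting form, 343° at the top of the barrier and 360° in the final form.

Finally, return to the frame from the opening sentence. Pd2-C1 keeps the value 1.96 Å from start to end. In the starting form Pd2-P4 is 2.30 Å, at the top of the barrier 2.33 Å, in the final form 2.40 Å.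

Keep this answer inside this one step. Just this step of the cycle was calculated.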